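Look at the reaction as drawn, and start with the groups on the reacting atoms: `Cc1ccc([SiH2:7][C:6](C)=[O:5])cc1>>Cc1ccc([SiH2:7][O:5][C:6]C)cc1`. As drawn, from left to right, this step is a 1,2-shift of silicon from carbon to oxygen in an acylsilane.

What sits on C6 in the reactant? A methyl group, the doubly bonded oxygen O5 and the silicon Si7: C6 and O5 form the carbonyl of an acetyl group, and you can count three neighbours on C6. And what sits on Si7? Two hydrogens, C6 and a benzene ring, which carries a methyl group para to the silicon. O5 has C6 as its one neighbour. Now go across the arrow. Which bonds change? Si7-O5 forms, Si7-C6 breaks, and C6-O5 drops to a single bond. In the product, O5 stands between Si7 and C6, with a single bond to each. What does C6 hold now? You see the methyl group and O5, two neighbours and no hydrogen: C6 is drawn as a neutral divalent carbon, a carbene centre. Si7 has O5 as its fourth neighbour.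

Every barrier is taken from the reactant at its lowest located minimum; a solvent model enters by single points alone, on the geometries optimised in the gas phase; the barriers told here are electronic energies, all at B3LYP-D3(BJ)/def2-SVP. In the gas phase this step's barrier is 35.0 kcal/mol; in a conductor-like polarizable continuum model of acetonitrile it is 35.9 kcal/mol: the change of medium shifts the barrier by +0.9 kcal/mol. Across the 105 steps counted in this class, eight of ten shifts lie from +0.2 kcal/mol to +1.7 kcal/mol, around a median of +1.0 kcal/mol; this step is one of the counted; it lies within that span. Turning to a further step of this class, the barrier in the gas phase plus 1.0 kcal/mol serves as the estimate of the one in the conductor-like model of acetonitrile, the margin being 0.8 kcal/mol, the span's greatest distance from the median; the margin is as wide as the shift scatters in the class and says nothing of a model's accuracy; with 0.8 kcal/mol of margin on 1.0 kcal/mol, eight cases of ten share the sign of the shift, while its size runs from +0.2 kcal/mol to +1.7 kcal/mol. With this step's own numbers the rule reads 35.0 kcal/mol plus 1.0 kcal/mol, or 36.0 kcal/mol; the calculation in the conductor-like model of acetonitrile gives 35.9 kcal/mol; the two lie 0.1 kcal/mol apart, inside the margin; without the 1.0 kcal/mol of the rule the gap is 0.9 kcal/mol. On the same geometries the more reliable ωB97M-V/def2-TZVP gives this step a gas-phase barrier of 27.4 kcal/mol.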